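The forecaster's first thought on seeing the drawing was of the benzene ring and of what the step would do to it. The step as drawn is `CNC(=O)[c:9]1[c:1]([O:4][CH2:10][CH:8]=[CH2:3])cc[cH:6][cH:7]1>>CNC(=O)[C@:9]1([CH2:3][CH:8]=[CH2:10])[C:1](=[O:4])C=C[CH:6]=[CH:7]1`. As drawn, from left to right, this step is a Claisen-type [3,3]-sigmatropic rearrangement of an allyl vinyl or allyl aryl ether, sulfide or amine.

On the left stands a benzene ring with two neighbouring substituents: C1 carries the oxygen O4 of an allyl ether, and C9 carries a methylamide group. The allyl chain runs from O4 through C10 and C8 to the terminal carbon C3, with its double bond between C8 and C3. On the right the ring is a six-membered ketone with two carbon-carbon double bonds: C1 is the ketone carbon, and C9 is a quaternary carbon that holds both the amide and the allyl chain. All six ring carbons stay in the ring. The chain is turned end for end: C10, bonded to oxygen on the left, is the terminal alkene carbon on the right, and C3, the terminal alkene carbon on the left, is the one bonded to C9 on the right. As drawn, C9-C3 forms and O4-C10 breaks. C1-O4 rises to a double bond, C10-C8 rises to a double bond and C8-C3 drops to a single bond. Within the ring, C6-C7 rises to a double bond, while C9-C1 and C7-C9 drop to single bonds.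

The forecaster reasoned that giving up the benzene ring would be the main cost of the step. It judged that the amide on C9 would bring no large net lowering of the barrier. From these two points the forecaster inferred a figure for the barrier. It pictured O4-C10 and C9-C3 both lying between their reactant and product lengths, and it guessed a distance for each. The forecaster concluded that the transition state should be central.

What the calculation has to settle comes in three parts: the distances, the look of the saddle point, and the height of the climb. The optimised saddle point has a single imaginary frequency of 303i cm-1. At the saddle point, the six atoms C9, C1, O4, C10, C8 and C3 lie roughly as in the chair form of cyclohexane.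

Take the bond that breaks: the reactant has an O4-C10 distance of 1.44 Å at the reactant end of the path. The saddle point shows an O4-C10 distance of 2.20 Å at the transition state. The forecast of 1.95 Å for O4-C10 proved 0.25 Å too short. Now the new bond: the product carries a C9-C3 distance of 1.60 Å at the product end of the path. At the saddle point stands a C9-C3 distance of 2.29 Å at the transition state. For this bond, the forecast of 2.25 Å for C9-C3 proved 0.04 Å too short, which counts as a hit.

Bond orders are Wiberg bond orders in the IAO basis and charges are IAO charges, at B3LYP-D3(BJ)/def2-SVP. The two bonds in question show a bond order of 0.30 for C9-C3 at the transition state and a bond order of 0.26 for O4-C10. Around them the saddle point has a bond order of 1.42 for C1-O4, a bond order of 1.53 for C10-C8 and a bond order of 1.43 for C8-C3. Inside the ring it has a bond order of 1.16 for C9-C1, a bond order of 1.25 for C7-C9 and a bond order of 1.58 for C6-C7. C9-C3 has made 34% of its change in bond order, and O4-C10 has made 72% of its change in bond order. On average the two forming and breaking bonds stand at 53% of their change in bond order. The blind forecast that the transition state would be central holds: the saddle point is central. At the transition state, C9-C3 is less advanced than O4-C10, and along the path O4-C10 changes before C9-C3. Along the path the bonds change in one stage, with a synchronicity of 0.64 at the transition state. In the motion across the saddle point, C9-C3 makes up 47% of the stretching of the two forming and breaking bonds in the imaginary mode, and O4-C10 makes up 53% of the stretching of the two forming and breaking bonds in the imaginary mode.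

The oxygen comes next: the reactant has O4 with a charge of -0.36 e at the reactant end of the path, and the saddle point has O4 with a charge of -0.46 e at the transition state. The allyl carbon leaving it goes the same way in sign: the reactant has C10 with a charge of -0.04 e at the reactant end of the path, and the saddle point has C10 with a charge of -0.15 e at the transition state.

That leaves the energy. Here the level is ωB97M-V/def2-TZVP//B3LYP-D3(BJ)/def2-SVP in the gas phase, energies are told in electronic energy and a barrier is measured from the reactant at its lowest located minimum, save where something else is named. Across the whole step the calculation has an 8.7 kcal/mol reaction energy at ωB97M-V/def2-TZVP//B3LYP-D3(BJ)/def2-SVP in the gas phase, in electronic energy, between the reactant and the product, each at its lowest located minimum. Two continuum checks come next. At B3LYP-D3(BJ)/def2-SVP, in electronic energy, the SMD (solvation model based on density) continuum model of toluene in place of the gas phase moves the barrier, counted from the reactant at its lowest located minimum, by 0.4 kcal/mol: the two values count as about the same. At B3LYP-D3(BJ)/def2-SVP, in electronic energy, the SMD (solvation model based on density) continuum model of acetonitrile in place of the gas phase moves the barrier, counted from the reactant at its lowest located minimum, by 0.8 kcal/mol: the two values count as about the same. How high is the climb itself? Keeping the structures of the saddle point and of the minima on both sides as B3LYP-D3(BJ)/def2-SVP gave them, the barrier in electronic energy above the reactant at its lowest located minimum in the gas phase is 28.1 kcal/mol at B3LYP-D3(BJ)/def2-SVP, 32.0 kcal/mol at B3LYP/6-31G(d), 31.9 kcal/mol at PBE0-D3(BJ)/def2-SVP, 33.4 kcal/mol at ωB97X-D/6-311+G(d,p) and 34.4 kcal/mol at ωB97M-V/def2-TZVP. The blind forecast of 33.0 kcal/mol for the barrier in electronic energy above the reactant at its lowest located minimum at ωB97M-V/def2-TZVP//B3LYP-D3(BJ)/def2-SVP in the gas phase proved 1.4 kcal/mol too low, which counts as a hit.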